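How high is the barrier for this step, and which number do I mean when I say "the barrier"?

Let us start with what the drawing gives you: `O=C(C(F)(F)F)[C:8]1=[CH:4][CH2:6]C[CH2:9]1>>O=C(C(F)(F)F)[C:8]1=[CH:9]C[CH:6]=[CH:4]1.[H][H]`. On the left stands a five-membered ring with one double bond, between C8 and C4. The trifluoroacetyl group sits on C8. C4 is joined to C6, and C9 is the other ring neighbour of C8. C6 and C9 each carry two hydrogens, and one methylene carbon links them. H6 is the hydrogen that leaves C6, and H9 is the one that leaves C9. Reading across the arrow, the H6-C6 bond breaks, the C9-H9 bond breaks and the new H6-H9 bond forms. C6-C4 rises to a double bond, C8-C9 rises to a double bond, and C4-C8 drops to a single bond.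

The step drawn here, read from left to right, is a loss of dihydrogen from a five-membered ring (a 1,4-elimination across the ring).

What would one expect from the structures alone? The forecaster thought the reaction would cost energy because two bonds to hydrogen would give way to one dihydrogen molecule and one pi bond. It expected the conjugation of the new diene with the carbonyl to return a part of that cost. The forecaster expected the bonds to H6 and H9 to stretch before the new bond gave anything back. It reasoned that these bonds were strong and that the two hydrogens started apart on the ring. The forecaster concluded that the barrier would lie well above the reaction energy.

Now we need a number, and a number needs a convention. What follows is electronic energy at ωB97M-V/def2-TZVP on geometries from B3LYP-D3(BJ)/def2-SVP in the gas phase wherever nothing else is named, with each barrier counted from the reactant at its lowest located minimum. For this saddle point the calculation gives a barrier in electronic energy above the reactant at its lowest located minimum at ωB97M-V/def2-TZVP//B3LYP-D3(BJ)/def2-SVP in the gas phase that comes to 65.1 kcal/mol. The blind forecast of 64.0 kcal/mol for the barrier in electronic energy above the reactant at its lowest located minimum at ωB97M-V/def2-TZVP//B3LYP-D3(BJ)/def2-SVP in the gas phase came out 1.1 kcal/mol too low, which counts as a hit.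

One question behind your word "barrier" is the place where the count begins. The path has a start of its own, and from there the calculation reports a barrier in electronic energy above the minimum at the reactant end of the path at ωB97M-V/def2-TZVP//B3LYP-D3(BJ)/def2-SVP in the gas phase that comes to 65.1 kcal/mol.

A second question is the method. Hold the structures still and change only the way the energy is evaluated. Keeping the structures of the saddle point and of the minima on both sides as B3LYP-D3(BJ)/def2-SVP gave them, the barrier in electronic energy above the reactant at its lowest located minimum in the gas phase is 61.5 kcal/mol at B3LYP-D3(BJ)/def2-SVP, 62.0 kcal/mol at B3LYP-D3(BJ)/def2-TZVP, 68.2 kcal/mol at M06-2X/6-31G(d) and 65.1 kcal/mol at ωB97M-V/def2-TZVP. Take the two moves away from the method of the geometry one at a time. On the first, going from B3LYP-D3(BJ)/def2-SVP to B3LYP-D3(BJ)/def2-TZVP//B3LYP-D3(BJ)/def2-SVP, in electronic energy in the gas phase, moves the barrier, counted from the reactant at its lowest located minimum, by 0.5 kcal/mol, which counts as about the same. On the second, going from B3LYP-D3(BJ)/def2-SVP to M06-2X/6-31G(d)//B3LYP-D3(BJ)/def2-SVP, in electronic energy in the gas phase, raises the barrier, counted from the reactant at its lowest located minimum, by 6.7 kcal/mol.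

That leaves the place where the step leads. The path shows a reaction energy in electronic energy between the minima at the two ends of the path at ωB97M-V/def2-TZVP//B3LYP-D3(BJ)/def2-SVP in the gas phase that comes to 33.4 kcal/mol. The step carries a reaction energy in electronic energy between the minima at the two ends of the path at B3LYP-D3(BJ)/def2-SVP in the gas phase that comes to 33.3 kcal/mol. The reaction has a reaction energy in electronic energy between the separate, relaxed molecules of the two sides at ωB97M-V/def2-TZVP//B3LYP-D3(BJ)/def2-SVP in the gas phase that comes to 33.5 kcal/mol. The blind forecast of 24.0 kcal/mol for the reaction energy in electronic energy between the separate, relaxed molecules of the two sides at ωB97M-V/def2-TZVP//B3LYP-D3(BJ)/def2-SVP in the gas phase came out 9.5 kcal/mol too low.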